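The question: how far along its path does the saddle point of this step lie, and where does that place the step among its like? The groups at the reacting atoms can be read off the structures. The dihydroarene `CN(C)C(=O)[C:2]1=[CH:8][CH:12]=[CH:3][CH2:5][CH2:9]1` carries one substituent, a dimethylamide group, joined through its carbonyl carbon to the ring carbon C2. C2 holds no hydrogen and is bonded to C9, one of the two ring methylene carbons that give up a hydrogen. The other methylene carbon, C5, is bonded to C9 and to C3, and C3 bears one hydrogen and no substituent. The alkene `[CH2:10]=[CH2:1]`, ethene, has two methylene ends, C10 and C1, with no substituent on either. The reaction as drawn is `CN(C)C(=O)[C:2]1=[CH:8][CH:12]=[CH:3][CH2:5][CH2:9]1.[CH2:10]=[CH2:1]>>CN(C)C(=O)[c:2]1[cH:8][cH:12][cH:3][cH:5][cH:9]1.[CH3:10][CH3:1]`. As drawn, from left to right, this step is a transfer of two hydrogens from a dihydroarene to an alkene, drawn as one step.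

The account of the step starts from the ring. In the dihydroarene the six-membered ring runs C2, C8, C12, C3, C5, C9, with double bonds at C2-C8 and C12-C3. C5 holds H5 and C9 holds H9, and each of these carbons keeps its second hydrogen. Two bonds break: H5-C5 and C9-H9. Two bonds form: H5-C10 and H9-C1. H5 passes from C5 to C10, and H9 passes from C9 to C1, which puts one hydrogen on each carbon of the alkene. C10-C1 drops to a single bond, and ethane, `[CH3:10][CH3:1]`, results. In the ring, C5-C9, C5-C3, C9-C2 and C8-C12 are single as drawn in the dihydroarene, and each gains double-bond character. C2-C8 and C12-C3 are drawn double there and are ring bonds of the benzene ring in `CN(C)C(=O)[c:2]1[cH:8][cH:12][cH:3][cH:5][cH:9]1`. The dimethylamide group stands on C2 in the product as well, and none of its own bonds changes. No carbon-carbon bond forms or breaks in this step. C5 and C9 are bonded to each other, as are C10 and C1, so the four carbons that exchange hydrogen make up two bonded pairs, one on each molecule.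

A bond's progress is the share made of its change in Wiberg bond order from end to end of the path; the energies, electronic, in the gas phase, at B3LYP-D3(BJ)/def2-SVP, count from the complex of the two partners. 27.5 kcal/mol is the barrier, -41.3 kcal/mol the reaction energy. The saddle point in numbers: H5-C10 1.46 Å (bond order 0.39), H9-C1 1.46 Å (bond order 0.37), H5-C5 1.31 Å (bond order 0.54) and C9-H9 1.28 Å (bond order 0.55). The 33 steps of its class, computed alike, have a median of 40% for how far the four forming and breaking bonds have come at the saddle point, and eight of ten lie between 39% and 41%; here it is 40% on the mean: this step lies at that median. These steps split at their median reaction energy, -39.0 kcal/mol: the more downhill half has its saddle points at a median of 40%, the other half at 41%: within a point of each other: in this class the two halves do not part; this step is of the more downhill half. Three classes computed alike, in the order of their median reaction energies, each with that median and with the median of how far the bonds have come at its saddle points: this step's own class, 33 steps: -39.0 kcal/mol, 40%; 617 steps of the kind a hetero-Diels-Alder reaction of a diene with a heterodienophile: -15.4 kcal/mol, 43%; 138 steps of the kind a [1,5]-sigmatropic shift of an acyl group around a cyclopentadiene ring: -1.4 kcal/mol, 50%. On a next step of this step's class allow for one point to either side of the class's median: eight of ten or more of its steps lie within that. B3LYP-D3(BJ)/def2-SVP puts this step's barrier too low: on the same geometries ωB97M-V/def2-TZVP gives 36.9 kcal/mol.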